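`CC(=O)O/[CH:6]=[CH:5]\[O:2][CH2:3][CH:8]=[CH2:9]`

Start with the drawing: an acetoxy group sits on C6, the allyloxy oxygen O2 sits on C5, and the two ends of the C6-C5 double bond carry one hydrogen each. The step as drawn: `CC(=O)O/[CH:6]=[CH:5]\[O:2][CH2:3][CH:8]=[CH2:9]>>CC(=O)O[C@@H:6]([CH2:9][CH:8]=[CH2:3])[CH:5]=[O:2]`.

As drawn, from left to right, this step is a Claisen-type [3,3]-sigmatropic rearrangement of an allyl vinyl or allyl aryl ether, sulfide or amine.

The reactant is one open-chain molecule with two carbon-carbon double bonds, C6-C5 and C8-C9, linked through the chain C5, O2, C3, C8. The two oxygens on the C6-C5 double bond, O2 and the acetate oxygen, stand cis as drawn. C3 is the methylene between O2 and C8, and C9 is the terminal methylene end of the allyl group. C6 carries the acetate oxygen, so the terminal carbon of the allyl group meets the acetoxy-bearing carbon. The ester carbonyl and its methyl group stand outside the reacting atoms.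

C6-C9 forms, the one new carbon-carbon bond. O2-C3 breaks. C5-O2 rises to a double bond, and C3-C8 rises to a double bond. C6-C5 drops to a single bond, and C8-C9 drops to a single bond. At the saddle point the reacting atoms C6, C5, O2, C3, C8 and C9 form a ring of six atoms, a boat.

The product, `[CH2:3]=[CH:8][CH2:9][C@@H:6]([CH:5]=[O:2])OC(C)=O`, is open-chain as well: C5 is now an aldehyde carbon with O2 as its carbonyl oxygen, C3 is the new terminal methylene end, and C6 bears hydrogen, the acetoxy group, C5 and C9. Those four different groups give C6 its drawn stereocentre.

The geometries come from B3LYP-D3(BJ)/def2-SVP; the barriers, electronic energies in the gas phase, count from the reactant at its lowest located minimum.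

This step's barrier is 35.2 kcal/mol at M06-2X/def2-TZVP and 33.9 kcal/mol at ωB97M-V/def2-TZVP: it moves by -1.3 kcal/mol.

The 2,091 steps of its class computed alike show -1.1 kcal/mol in the median for that change, eight of ten between -1.6 kcal/mol and -0.2 kcal/mol: this step lies inside that span.

A next step of this class computed alike: its barrier at M06-2X/def2-TZVP plus the class's median, give or take 0.9 kcal/mol, is what to expect at ωB97M-V/def2-TZVP: it held in eight of ten or more of these steps.

On this step itself 35.2 kcal/mol with the median added gives 34.1 kcal/mol, 0.2 kcal/mol from the 33.9 kcal/mol at ωB97M-V/def2-TZVP: within that allowance.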